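`N#CC[N:7]=[N+:2]=[N-:6].COC[C:5](C)=[CH2:1]>>COC[C@:5]1(C)[N:7](CC#N)[N:2]=[N:6][CH2:1]1`

`N#CC[N:7]=[N+:2]=[N-:6].C[C:5](C)=[CH2:1]>>C[C:5]1(C)[N:7](CC#N)[N:2]=[N:6][CH2:1]1`

As drawn, from left to right, either reaction is a 1,3-dipolar cycloaddition of an azide to an alkene.

One group separates these two reactions: C5 of the alkene carries a methoxymethyl group in the methoxymethyl member and a methyl group in the methyl member. Everything else in the starting materials is shared. The azide is the same molecule in both, a chain of three nitrogens, N7, N2 and N6, with a cyanomethyl group on N7. Each alkene has an unsubstituted methylene end, C1, double-bonded to C5, and C5 also bears a methyl group in both members. Two bonds form: N7-C5 and N6-C1. Neither reaction parts any two bonded atoms outright; C5-C1 drops to a single bond and N7-N2 drops to a single bond. The changed group stands directly on a reacting atom, C5, and in the methoxymethyl member its oxygen lies one carbon away from C5. Each product is a five-membered ring of C5, N7, N2, N6 and C1, with a double bond between N2 and N6 and the cyanomethyl group on N7. In the methyl member's product C5 bears two methyl groups; in the methoxymethyl member's product it bears one methyl and one methoxymethyl group and is drawn as a stereocentre.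

The numbers compared are electronic energies at B3LYP-D3(BJ)/def2-SVP; gaps of 1.0 kcal/mol or less are left uncalled; one set of geometries, from the gas phase, serves both media; either member's barrier starts from the separated molecules.

In the gas phase the barrier is 6.5 kcal/mol for the methoxymethyl member and 12.2 kcal/mol for the methyl member, a gap of 5.7 kcal/mol with the methoxymethyl member as the lower.

The barriers in a conductor-like polarizable continuum model of toluene are 8.3 kcal/mol for the methoxymethyl member and 12.9 kcal/mol for the methyl member; the methoxymethyl member's is the lower by 4.6 kcal/mol.

With the change of medium the methoxymethyl member's barrier moves by +1.8 kcal/mol and the methyl member's by +0.7 kcal/mol; with its sign, as the methyl member's barrier less the methoxymethyl member's, the gap reads +5.7 kcal/mol and then +4.6 kcal/mol: a move of 1.1 kcal/mol.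

Across 490 counted pairs of 505 reactions in this class, a barrier's move has a median size of 0.8 kcal/mol, a gap's move one of 0.3 kcal/mol, and eight of ten gaps move by no more than 0.6 kcal/mol; counted over the 278 pairs whose gap is called in the gas phase: the same order in the conductor-like model of toluene in 253, the other order in none, too close to call in 25; this pair is one of those counted.

When a further pair of the class is taken up, take the gap in the gas phase as the estimate of the gap in the conductor-like model of toluene, usually to within 0.6 kcal/mol; a single barrier is another matter: its median move, 0.8 kcal/mol, is at least twice the gap's, 0.3 kcal/mol; how true the continuum model is lies outside these numbers.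

Here the gap moves by 1.1 kcal/mol, which is beyond the allowance of 0.6 kcal/mol; the pair's order holds: the methoxymethyl member has the lower barrier in the gas phase and in the conductor-like model of toluene.

How often such an estimate holds was counted on some computed cases of the class; for further cases it may hold less often.

B3LYP-D3(BJ)/def2-SVP puts the gas-phase barriers too low: on the same geometries ωB97M-V/def2-TZVP gives 14.0 kcal/mol for the methoxymethyl member and 18.9 kcal/mol for the methyl member.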